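The bonds to make and break, reading `CC[C:2]#[N+:8][CH2-:1].c1cncc([C:3]#[CH:4])c1>>CC[C:2]1=[N:8][CH2:1][CH:4]=[C:3]1c1cccnc1`: C2-C3 and C1-C4 form, and nothing is drawn as breaking. As drawn, from left to right, this step is a 1,3-dipolar cycloaddition of a nitrile ylide to an alkyne.

Reading the labels: C1 is the methylene end of the ylide, C2 is the carbon carrying the ethyl group, and N8 stands between them. C3 is the alkyne carbon on the pyridine ring and C4 is the terminal alkyne carbon. C3-C4 and C2-N8 are each drawn triple on the left and double on the right. In the product a five-membered ring runs through C1, N8, C2, C3 and C4, with the ethyl group still on C2 and the pyridine ring still on C3.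

The saddle point and the minima on both sides were optimised at B3LYP-D3(BJ)/def2-SVP. Every other level here is a single point on those geometries. What does leaving the geometry's own level do to the barrier of this step? How high is the barrier at each level? And what about the reaction energy?

Here the level is B3LYP-D3(BJ)/def2-SVP in the gas phase, energies are told in electronic energy and a barrier is measured from the separated molecules, save where something else is named. Start with the shifts, and with the dispersion term: at B3LYP-D3(BJ)/def2-SVP, in electronic energy, the D3(BJ) dispersion term lowers the barrier, counted from the separated molecules, by 6.9 kcal/mol. The remaining level differs in both functional and basis set. With B3LYP-D3(BJ)/def2-SVP as the reference, ωB97X-D/6-311+G(d,p)//B3LYP-D3(BJ)/def2-SVP gives a barrier, counted from the separated molecules, that is 3.0 kcal/mol higher, in electronic energy in the gas phase.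

Now the barriers themselves, in that order. The calculation at the geometry's own level has a barrier that comes to 3.2 kcal/mol in electronic energy above the separated molecules at B3LYP-D3(BJ)/def2-SVP in the gas phase. With the dispersion term left out, the same geometries give a barrier that comes to 10.1 kcal/mol in electronic energy above the separated molecules at B3LYP/def2-SVP//B3LYP-D3(BJ)/def2-SVP in the gas phase. The remaining level, on those geometries too, comes out with a barrier that comes to 6.2 kcal/mol in electronic energy above the separated molecules at ωB97X-D/6-311+G(d,p)//B3LYP-D3(BJ)/def2-SVP in the gas phase.

Last, the two ends of the step, taking the levels in the same order. For the geometry's own level, note a reaction energy that comes to -92.4 kcal/mol in electronic energy between the separate, relaxed molecules of the two sides at B3LYP-D3(BJ)/def2-SVP in the gas phase. With the dispersion term left out, the same geometries give a reaction energy that comes to -84.9 kcal/mol in electronic energy between the separate, relaxed molecules of the two sides at B3LYP/def2-SVP//B3LYP-D3(BJ)/def2-SVP in the gas phase. The remaining level, on those geometries too, closes the set with a reaction energy that comes to -96.9 kcal/mol in electronic energy between the separate, relaxed molecules of the two sides at ωB97X-D/6-311+G(d,p)//B3LYP-D3(BJ)/def2-SVP in the gas phase.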